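In the reactant of `C[Si](C)(C)[C:6]1=[C:5](Cl)[CH2:2][O:7][C:9](=O)[CH2:1]1>>C[Si](C)(C)[C:6]([C:5](Cl)=[CH2:2])=[CH2:1].O=[C:9]=[O:7]`, a trimethylsilyl group stands on C6 and a chlorine on C5, the two carbons of the double bond in the ring. C2 is a methylene group joined to C5 and to the ring oxygen O7. C1 is a methylene group joined to C6 and to the carbonyl carbon C9, which also bears O7. The ring has six atoms.

What has to change in the ring? Two bonds break, C1-C9 and C2-O7. C1-C6 and C5-C2 each rise to a double bond, and C6-C5 drops to a single bond. O7-C9 rises to a double bond, and carbon dioxide departs with C9, O7 and the carbonyl oxygen. Left behind is a chain of four carbons, C1, C6, C5 and C2, that keeps the silyl group and the chlorine. The step drawn here, read from left to right, is a retro-hetero-Diels-Alder loss of carbon dioxide from a 3,6-dihydro-2-pyranone to a diene.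

The saddle point and the minima on both sides were optimised at B3LYP-D3(BJ)/def2-SVP, and every other level here is a single point on those geometries. How high is the barrier at the level of the geometry? Barriers are counted from the reactant at its lowest located minimum; unless something else is named they are given in electronic energy, in the gas phase, at B3LYP-D3(BJ)/def2-SVP. For this ring, the calculation arrives at a barrier in electronic energy above the reactant at its lowest located minimum at B3LYP-D3(BJ)/def2-SVP in the gas phase that comes to 41.3 kcal/mol. The two sides of the equation are separated by a reaction energy in electronic energy between the separate, relaxed molecules of the two sides at B3LYP-D3(BJ)/def2-SVP in the gas phase that comes to 4.9 kcal/mol.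

What remains when the dispersion term is taken away, at B3LYP/def2-SVP? This single point yields a barrier in electronic energy above the reactant at its lowest located minimum at B3LYP/def2-SVP//B3LYP-D3(BJ)/def2-SVP in the gas phase that comes to 43.2 kcal/mol. For the two sides it brings a reaction energy in electronic energy between the separate, relaxed molecules of the two sides at B3LYP/def2-SVP//B3LYP-D3(BJ)/def2-SVP in the gas phase that comes to 0.7 kcal/mol. At B3LYP-D3(BJ)/def2-SVP, in electronic energy, the D3(BJ) dispersion term lowers the barrier, counted from the reactant at its lowest located minimum, by 1.9 kcal/mol.

What does a different functional give on the basis set of the geometry's level? The next single point, at ωB97X-D/def2-SVP, carries a barrier in electronic energy above the reactant at its lowest located minimum at ωB97X-D/def2-SVP//B3LYP-D3(BJ)/def2-SVP in the gas phase that comes to 49.2 kcal/mol. Its figure for the two sides is a reaction energy in electronic energy between the separate, relaxed molecules of the two sides at ωB97X-D/def2-SVP//B3LYP-D3(BJ)/def2-SVP in the gas phase that comes to 7.9 kcal/mol. Measured against the level of the geometry, in electronic energy in the gas phase, the change from B3LYP-D3(BJ)/def2-SVP to ωB97X-D/def2-SVP//B3LYP-D3(BJ)/def2-SVP raises the barrier, counted from the reactant at its lowest located minimum, by 7.9 kcal/mol.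

One level remains, which has a functional and a basis set of its own. What does it assign to this step? Its single point carries a barrier in electronic energy above the reactant at its lowest located minimum at M06-2X/6-31G(d)//B3LYP-D3(BJ)/def2-SVP in the gas phase that comes to 50.2 kcal/mol. Between the two sides stands a reaction energy in electronic energy between the separate, relaxed molecules of the two sides at M06-2X/6-31G(d)//B3LYP-D3(BJ)/def2-SVP in the gas phase that comes to 9.2 kcal/mol. Measured in the same way, in electronic energy in the gas phase, the change from B3LYP-D3(BJ)/def2-SVP to M06-2X/6-31G(d)//B3LYP-D3(BJ)/def2-SVP raises the barrier, counted from the reactant at its lowest located minimum, by 8.9 kcal/mol. Outside that comparison, ωB97M-V/def2-TZVP, which benchmarks usually find more accurate, gives this step a barrier of 47.1 kcal/mol and a reaction energy of +3.2 kcal/mol on the same geometries.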